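What do the drawn structures show, before anything is assumed? `c1(occc1)C(=O)/C=C/c1cc(C(C)C)[c:1]([O-:3])c(/C=N/c2nccs2)c1.C=C[CH2:2][Br:5]>>c1ccc(o1)C(/C=C/c1cc(C(C)C)[c:1]([O:3][CH2:2]C=C)c(c1)/C=N/c1nccs1)=O.[Br-:5]` In the substrate, O3 carries the negative charge and is bonded to the ring carbon C1. The ring positions next to C1 carry an isopropyl group and an imine whose nitrogen bears a thiazole ring. The position opposite C1 carries an enone that ends in a furan ring. In the allyl bromide, C2 is a methylene carbon bonded to Br5 and to a vinyl group. Two bonds have to change: O3-C2 forms and C2-Br5 breaks. What happens here is an SN2 attack on an alkyl halide by an aryloxide.

What should this arrangement do? The forecaster reasoned that the charge on O3 would spread into the ring and on to the imine and the enone, and that O3 would be a poorer nucleophile than in a simple phenoxide. That stabilized nucleophile should raise the barrier, while overlap of the vinyl group with the changing bonds should lower it. Losing part of the binding between the two partners should add to it. The forecaster reasoned that a weak and delocalized nucleophile would push the transition state later than a hard alkoxide would. There O3 should sit close to C2 and C2-Br5 should be well stretched.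

What are the yardsticks? They are C2-Br5 measuring 1.97 Å at the start of the path and O3-C2 measuring 1.46 Å at the path's product end. And the picture between them? The computed structure shows lengths of 1.96 Å for O3-C2 and 2.58 Å for C2-Br5 at the transition state. On the forming bond: the forecast of 2.02 Å for O3-C2 is 0.06 Å longer than the calculated value. The forecast of 2.36 Å for C2-Br5 is 0.22 Å shorter than the calculated value.

Lengths are one measure; how much bonding is there? The charges and the Wiberg bond orders are from GFN2-xTB. The same structure carries O3-C2 with a bond order of 0.35 at the saddle, C2-Br5 with a bond order of 0.39 and C1-O3 with a bond order of 1.34. Where does the charge go? The substrate has given up charge at the transition state, and the allyl bromide has taken up charge at the saddle point.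

One question remains: how high is the step? The origin of the coordinates and energies is a neural network potential, OrbMol v2. Barriers count from the complex of the two partners, as gas-phase free energy (low modes after Grimme, 298 K, 1 atm), where nothing else is named. The calculation shows a barrier of 20.0 kcal/mol. The blind forecast of 14.0 kcal/mol for the barrier lies 6.0 kcal/mol under the calculated value. The path was followed from one initial conformer. The potential mimics ωB97M-V/def2-TZVPD.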